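`C[C:2](O)([OH:5])[NH:4][CH2:8][CH3:1]>>C[C:2](O)=[O:5].[NH:4]=[CH2:8].[CH4:1]` Drawn here is an ethylamine nitrogen attached to a carbon that also holds a methyl group and two hydroxyl groups; it falls apart into acetic acid, methanimine and methane. C1-H5 forms, while O5-H5, C2-N4 and C8-C1 break. Of these, has the carbon-carbon bond inside the ethyl group come furthest at the transition state, or the bond from nitrogen to the diol carbon?

The reacting atoms close a ring of six at the transition state, and at the product end of the path the product molecules lie side by side in one complex.

Reactant end of the path, transition state, product end: in that order, the Wiberg orders (IAO basis, at B3LYP-D3(BJ)/def2-SVP) of the bonds that change: C1-H5 0.01, 0.50, 0.96; O5-H5 0.86, 0.37, 0.01; C2-N4 1.01, 0.78, 0.00; C8-C1 1.01, 0.32, 0.00; C2-O5 0.93, 1.19, 1.79; C8-N4 1.01, 1.50, 2.04.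

Of the bonds that form or break, C8-C1, which breaks, has come furthest at the transition state, 68% of its change in bond order, and C2-N4, which breaks, least, 23%. C8-C1 is the bond between the methylene and the methyl end of the ethyl group; C2-N4 ties the nitrogen to the carbon that holds the two hydroxyl groups.

The synchronicity at the transition state is 0.82: it is counted only over the bonds that form or break (C1-H5, O5-H5, C2-N4 and C8-C1), not over those that only change their order, and 1 would mean that all of them have gone through the same share of their change in bond order.

Atom by atom, the IAO charge, at B3LYP-D3(BJ)/def2-SVP, in e at the reactant end of the path, the transition state, the product end: H5 0.33, 0.25, 0.15; O5 -0.56, -0.60, -0.46; C2 0.49, 0.51, 0.54; N4 -0.41, -0.28, -0.40; C8 -0.13, -0.04, -0.08; C1 -0.40, -0.60, -0.54.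

N4 is the amine nitrogen, flanked by the diol carbon C2 and the methylene carbon C8, and N4 is more positive at the transition state than at either end of the path: by 0.13 e than at the reactant end, by 0.12 e than at the product end. C1 is the terminal methyl carbon of the ethyl group, the atom that picks up the hydroxyl hydrogen H5 and leaves as methane; on the way to the transition state C1 has become more negative by 0.20 e: the largest such shift among the named atoms.

The Wiberg orders of an atom's own changing bonds, summed at the reactant end of the path, then at the transition state, then at the product end: N4 (C2-N4 and C8-N4): 2.02, 2.28, 2.04, with its highest value at the transition state; C1 (C1-H5 and C8-C1): 1.02, 0.82, 0.96, with its lowest value at the transition state.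

Where a labelled nitrogen or oxygen atom with two or more changing bonds is more positive at the transition state than at either end of the path, the sum of these bonds' orders is highest at the transition state, by 0.10 or more against both ends, in 97 of every 100 such atoms in the steps computed for this set as this one was, neither highest nor lowest by that much in 2, and lowest in 1; N4 belongs to the 97 with the highest sum at the transition state.

For this break-up of the amino diol into three molecules the calculation finds a barrier of 66.3 kcal/mol in electronic energy above the minimum at the reactant end of the path at ωB97M-V/def2-TZVP//B3LYP-D3(BJ)/def2-SVP in the gas phase.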